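Put yourself in the forecaster's seat, with nothing but the drawn structures in front of you. The forecaster thought at once of two hydrogens leaving as a pair. Here is what you can read off the drawing yourself. The reactant `O[C:4]1=[C:6]([NH2:7])C[CH2:1]1` is a four-membered carbon ring. C6 carries the amino group, C4 carries the hydroxy group, and a double bond joins these two carbons. C1 is the ring carbon next to C4, and it carries H1. On the product side you find `[H]/[N:7]=[C:6]1\C[CH:1]=[C:4]1O` and `[H][H]`. What has to happen, then? C1-H1 breaks, N7-H7 breaks, and H7-H1 forms. C6-N7 rises to a double bond, C4-C6 drops to a single bond, and C1-C4 rises to a double bond. The reacting atoms form a ring of six atoms at the transition state.

How did the reasoning go on from there? The forecaster reasoned that the small rigid ring would make it awkward for the two hydrogens to reach each other. It reasoned that the starting double bond, fed by both the amino and the hydroxy group, should be costly to give up. The forecaster judged that the hydroxy group and the nitrogen lone pair would help somewhat, but that this help should not pay for making a hydrogen molecule out of two sigma bonds. The step was therefore expected to cost energy overall, and the barrier was expected to be high. From an energy-costing step the forecaster inferred a transition state displaced toward the products, and it pictured both breaking bonds as much stretched there. The bond from nitrogen to hydrogen should, in the forecaster's view, be somewhat less stretched than the one from carbon to hydrogen.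

Now turn to the calculation, and begin with geometry. The carbon-hydrogen bond starts with C1-H1 measuring 1.10 Å at the reactant end of the path. At the saddle point the optimised structure has C1-H1 measuring 1.54 Å at the transition state. On this bond, the forecast of 1.50 Å for C1-H1 was 0.04 Å too short, which counts as a hit. What about the nitrogen end? There you start from N7-H7 measuring 1.02 Å at the reactant end of the path, and the saddle point shows N7-H7 measuring 1.40 Å at the transition state. The forecast of 1.38 Å for N7-H7 was 0.02 Å too short, which counts as a hit. The new bond completes the geometry, with H7-H1 measuring 1.09 Å and H7-H1 measuring 0.76 Å at the product end of the path.

Which motion carries the molecule over the top? The saddle point has a single imaginary frequency of 1753i cm-1, and of the stretching of the three forming and breaking bonds in the imaginary mode, H7-H1 makes up 55%.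

Next you need an energy, and with it a convention: what follows is electronic energy at ωB97M-V/def2-TZVP on geometries from B3LYP-D3(BJ)/def2-SVP in the gas phase wherever nothing else is named, with each barrier counted from the minimum at the reactant end of the path. How high is the climb? The computed answer is an 85.7 kcal/mol barrier in electronic energy above the minimum at the reactant end of the path at ωB97M-V/def2-TZVP//B3LYP-D3(BJ)/def2-SVP in the gas phase. As to that height, the blind forecast of 62.0 kcal/mol for the barrier in electronic energy above the minimum at the reactant end of the path at ωB97M-V/def2-TZVP//B3LYP-D3(BJ)/def2-SVP in the gas phase was 23.7 kcal/mol too low. The two ends of the path are separated by a 28.9 kcal/mol reaction energy in electronic energy between the minima at the two ends of the path at ωB97M-V/def2-TZVP//B3LYP-D3(BJ)/def2-SVP in the gas phase.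

One question remains: where along the way does the saddle point sit? A word on terms before you look: by bond order is meant the Wiberg bond order in the IAO basis, by charge the IAO charge, at B3LYP-D3(BJ)/def2-SVP. Take the three bonds one by one. For the carbon-hydrogen bond, C1-H1 has made 55% of its change in bond order at the transition state. For the nitrogen-hydrogen bond, N7-H7 has made 49% of its change in bond order. For the bond between the two hydrogens, H7-H1 has made 43% of its change in bond order. Over all three, the three forming and breaking bonds have made 49% of their change in bond order on average, and the structure shows a synchronicity of 0.94 at the transition state. Concerning the place of the saddle point, the blind forecast that the transition state would be late does not hold: the transition state is central.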